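I start with what is drawn. The diene is `Br[c:9]1o[cH:5][cH:4][cH:3]1`, a five-membered ring with one oxygen. C9 carries the bromine. C5 carries only hydrogen. The partner is `N#C/[CH:2]=[CH:6]/Cl`. Its C2 bears the cyano group and its C6 bears the chlorine.

Now the bonds. C9-C6 forms and C5-C2 forms, both in the same step. C9-C3 drops to a single bond. C4-C5 drops to a single bond. C6-C2 drops to a single bond. C3-C4 rises to a double bond. The reacting atoms make a ring of six at the transition state, and the approach is endo. The product is `N#C[C@@H:2]1[C@@H:6](Cl)[C@:9]2(Br)[CH:3]=[CH:4][C@H:5]1O2`, with the oxygen bridging C9 and C5.

How high should the climb be? The forecaster reasoned that the oxygen ring gives up its cyclic stabilisation on the way. It thought the bromine would offer no help to the diene. The cyano group was expected to help the partner, while the chlorine was expected to add nothing useful. The forecaster concluded that the barrier should lie toward the top of what this kind of diene shows. It reasoned that the same loss of stabilisation would eat into the energy released.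

I fix the convention: the level is ωB97M-V/def2-TZVP//B3LYP-D3(BJ)/def2-SVP in the gas phase and the energies are given in electronic energy, unless something else is named; a barrier is counted from the separated molecules. At the saddle point I get a barrier of 21.1 kcal/mol in electronic energy above the separated molecules at ωB97M-V/def2-TZVP//B3LYP-D3(BJ)/def2-SVP in the gas phase. The blind forecast of 20.5 kcal/mol for the barrier in electronic energy above the separated molecules at ωB97M-V/def2-TZVP//B3LYP-D3(BJ)/def2-SVP in the gas phase came out 0.6 kcal/mol too low, which counts as a hit. On the product side, the blind forecast of -11.0 kcal/mol for the reaction energy in electronic energy between the separate, relaxed molecules of the two sides at ωB97M-V/def2-TZVP//B3LYP-D3(BJ)/def2-SVP in the gas phase came out 4.1 kcal/mol too high.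

Next I change the kind of energy. Zero-point energy is the vibrational energy that a molecule keeps even in its lowest state. With that term, going from electronic energy to electronic energy with zero-point energy at B3LYP-D3(BJ)/def2-SVP in the gas phase raises the barrier, counted from the separated molecules, by 1.1 kcal/mol. One kind further, going from electronic energy to enthalpy at B3LYP-D3(BJ)/def2-SVP in the gas phase moves the barrier, counted from the separated molecules, by 0.4 kcal/mol, which counts as about the same. Then comes the free energy: going from electronic energy to free energy (harmonic, 1 atm) at B3LYP-D3(BJ)/def2-SVP in the gas phase raises the barrier, counted from the separated molecules, by 14.6 kcal/mol. With the low modes treated apart, the same saddle point stands at a barrier of 36.1 kcal/mol in free energy (low modes after Grimme, 1 atm) above the separated molecules at ωB97M-V/def2-TZVP//B3LYP-D3(BJ)/def2-SVP in the gas phase. At the other standard state it is a barrier of 34.2 kcal/mol in free energy (low modes after Grimme, 1 M) above the separated molecules at ωB97M-V/def2-TZVP//B3LYP-D3(BJ)/def2-SVP in the gas phase.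

Now I keep the geometries and change the level: the barrier in electronic energy above the separated molecules in the gas phase, always with the saddle point and the minima on both sides as optimised at B3LYP-D3(BJ)/def2-SVP, comes to 18.1 kcal/mol at B3LYP-D3(BJ)/def2-SVP, 17.3 kcal/mol at B3LYP-D3(BJ)/6-31G(d), 22.0 kcal/mol at M06-2X/def2-TZVP, 17.8 kcal/mol at PBE0-D3(BJ)/def2-TZVP and 21.1 kcal/mol at ωB97M-V/def2-TZVP. Against the geometry's own level, going from B3LYP-D3(BJ)/def2-SVP to M06-2X/def2-TZVP//B3LYP-D3(BJ)/def2-SVP, in electronic energy in the gas phase, raises the barrier, counted from the separated molecules, by 3.9 kcal/mol. For another functional, going from B3LYP-D3(BJ)/def2-SVP to PBE0-D3(BJ)/def2-TZVP//B3LYP-D3(BJ)/def2-SVP, in electronic energy in the gas phase, moves the barrier, counted from the separated molecules, by 0.3 kcal/mol, which counts as about the same. For the other small basis, going from B3LYP-D3(BJ)/def2-SVP to B3LYP-D3(BJ)/6-31G(d)//B3LYP-D3(BJ)/def2-SVP, in electronic energy in the gas phase, moves the barrier, counted from the separated molecules, by 0.8 kcal/mol, which counts as about the same.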